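What does one added hydroxyl on the alkene partner do to the barrier of this azide cycloaddition? Note to self: draw the hydroxymethyl member from the labels, `COC(=O)C[N:1]=[N+:9]=[N-:8].C[C:2](CO)=[CH2:4]>>COC(=O)C[N:1]1[N:9]=[N:8][C@:2](C)(CO)[CH2:4]1`. The methyl member has a second methyl group on C2 where the hydroxymethyl group stands: `COC(=O)C[N:1]=[N+:9]=[N-:8].C[C:2](C)=[CH2:4]>>COC(=O)C[N:1]1[N:9]=[N:8][C:2](C)(C)[CH2:4]1`. The azide partner is the same in both, `COC(=O)CN=[N+]=[N-]`.

Reading the drawing: N1-C4 forms and N8-C2 forms, and a ring of five atoms closes through N1, N9, N8, C2 and C4. C4-C2 drops to a single bond, and N1-N9 drops to a single bond. C2 ends up bonded to N8, C4 and its two substituents. The varied group sits directly on C2, an atom that gains a bond. C4 is the methylene end and carries neither substituent.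

Two things are open. How high is the barrier in each member? And does a change at C2 reach only N8-C2, or N1-C4 as well?

Convention for these notes: energies are given in electronic energy at ωB97M-V/def2-TZVP//B3LYP-D3(BJ)/def2-SVP in the gas phase and a barrier is counted from the separated molecules, unless something else is named. As for the barrier, going from the methyl member to the hydroxymethyl member lowers the barrier in electronic energy above the separated molecules at ωB97M-V/def2-TZVP//B3LYP-D3(BJ)/def2-SVP in the gas phase by 1.9 kcal/mol, from 20.9 kcal/mol to 19.0 kcal/mol.

Now the transition states. Bond orders are Wiberg bond orders in the IAO basis and charges are IAO charges, at B3LYP-D3(BJ)/def2-SVP. For orientation, the transition state is early in both members.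

Start at the varied carbon, with the new bond to N8. The optimised structures have N8-C2 measuring 2.18 Å at the transition state of the methyl member and N8-C2 measuring 2.21 Å at the transition state of the hydroxymethyl member. What about the methylene end, and the atoms there? The two members are about the same in the N1-C4 distance, the charge on N1 and the charge on C4, all at the transition state.

How do the two new bonds stand within each member? In the methyl pair, N1-C4 at the transition state of the methyl member, 2.17 Å, and N8-C2, 2.18 Å, are about the same. In the other, N8-C2 at the transition state of the hydroxymethyl member, 2.21 Å, is longer than N1-C4, 2.16 Å.

Then the charges around the bond at C2, beginning with the azide end. The charge on N8 at the transition state of the methyl member, -0.17 e, is more positive than that at the transition state of the hydroxymethyl member, -0.20 e. On the carbon partner of that bond, the calculation has 0.03 e on C2 at the transition state of the methyl member and 0.01 e on C2 at the transition state of the hydroxymethyl member.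

Where does the step end? The product of the hydroxymethyl member is `COC(=O)CN1C[C@@](C)(CO)N=N1`, and the methyl member closes the same ring. The reaction energy in electronic energy between the separate, relaxed molecules of the two sides at ωB97M-V/def2-TZVP//B3LYP-D3(BJ)/def2-SVP in the gas phase for the methyl member, -33.5 kcal/mol, is higher than that for the hydroxymethyl member, -36.9 kcal/mol.

Finally, back to the barriers: the barrier in electronic energy above the separated molecules at B3LYP-D3(BJ)/def2-SVP in the gas phase for the methyl member, 14.2 kcal/mol, is higher than that for the hydroxymethyl member, 10.9 kcal/mol.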